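`C=CC[N:5]=[N+:9]=[N-:8].COCC[C:2]#[CH:1]`

Let us start with what sits on the reacting atoms. On the azide, N5 carries an allyl group, while N9 and N8 carry no substituent. On the alkyne, C1 carries a hydrogen, and C2 carries a two-carbon chain that ends in a methoxy group. Here is the step on the board: `C=CC[N:5]=[N+:9]=[N-:8].COCC[C:2]#[CH:1]>>C=CC[n:5]1[n:9][n:8][cH:1][c:2]1CCOC`. The step drawn here, read from left to right, is a 1,3-dipolar cycloaddition of an azide to an alkyne. Two bonds form, N5-C2 and N8-C1, so the atoms N5, N9, N8, C1 and C2 close a ring of five, with the allyl group and the ether chain on neighbouring ring atoms.

Now we bring in a forecaster who saw only the structures. The forecaster reasoned that the allyl group on N5 was a simple alkyl group. The forecaster thought the methoxy group too remote to polarize the triple bond. It concluded that the substituents gave essentially no activation. The forecaster expected a penalty from placing the two substituted atoms next to each other. The forecaster reasoned that two pi bonds would become two sigma bonds and that the new ring would add stabilization.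

So how high is the climb to the saddle point, where the reacting atoms form a ring of five? Energies are given in electronic energy at ωB97M-V/def2-TZVP//B3LYP-D3(BJ)/def2-SVP in the gas phase and a barrier is counted from the separated molecules, unless something else is named. The calculation gives a barrier that comes to 19.8 kcal/mol above the separated molecules, in electronic energy at ωB97M-V/def2-TZVP//B3LYP-D3(BJ)/def2-SVP in the gas phase. The blind forecast of 26.0 kcal/mol for the barrier in electronic energy above the separated molecules at ωB97M-V/def2-TZVP//B3LYP-D3(BJ)/def2-SVP in the gas phase lies 6.2 kcal/mol over the calculated value.

Let us now keep this saddle point and change the kind of energy. Our next entry is a barrier that comes to 20.8 kcal/mol above the separated molecules, in electronic energy with zero-point energy at ωB97M-V/def2-TZVP//B3LYP-D3(BJ)/def2-SVP in the gas phase. The enthalpy of activation is the difference in enthalpy between the transition state and the starting molecules, with thermal energy included. For this step we write down a barrier that comes to 20.2 kcal/mol above the separated molecules, in enthalpy at ωB97M-V/def2-TZVP//B3LYP-D3(BJ)/def2-SVP in the gas phase. Free energy brings us to a barrier that comes to 33.4 kcal/mol above the separated molecules, in free energy (harmonic, 1 atm) at ωB97M-V/def2-TZVP//B3LYP-D3(BJ)/def2-SVP in the gas phase. With the low modes treated after Grimme, we have a barrier that comes to 34.3 kcal/mol above the separated molecules, in free energy (low modes after Grimme, 1 atm) at ωB97M-V/def2-TZVP//B3LYP-D3(BJ)/def2-SVP in the gas phase. Back on harmonic modes, a change of standard state gives us a barrier that comes to 31.5 kcal/mol above the separated molecules, in free energy (harmonic, 1 M) at ωB97M-V/def2-TZVP//B3LYP-D3(BJ)/def2-SVP in the gas phase. The Grimme treatment at that standard state completes the column with a barrier that comes to 32.4 kcal/mol above the separated molecules, in free energy (low modes after Grimme, 1 M) at ωB97M-V/def2-TZVP//B3LYP-D3(BJ)/def2-SVP in the gas phase.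

Now to where the step leads. The path ends with a -70.6 kcal/mol reaction energy between the minima at the two ends of the path, in electronic energy at ωB97M-V/def2-TZVP//B3LYP-D3(BJ)/def2-SVP in the gas phase. The geometry level has a -68.2 kcal/mol reaction energy between the minima at the two ends of the path, in electronic energy at B3LYP-D3(BJ)/def2-SVP in the gas phase. The relaxed molecules show a -74.9 kcal/mol reaction energy between the separate, relaxed molecules of the two sides, in electronic energy at ωB97M-V/def2-TZVP//B3LYP-D3(BJ)/def2-SVP in the gas phase. The blind forecast of -62.0 kcal/mol for the reaction energy in electronic energy between the separate, relaxed molecules of the two sides at ωB97M-V/def2-TZVP//B3LYP-D3(BJ)/def2-SVP in the gas phase lies 12.9 kcal/mol over the calculated value.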